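Here is the problem as it is set. Take the step `C=[C:3]([O:5]N)[O:1][CH3:9]>>N[O:5][CH3:9].C=[C:3]=[O:1]`, in which one molecule gives two. How high is the barrier, and how long are C9-O5, C9-O1 and C3-O5 at the transition state? The RGD1 data set gives the saddle point and the energies: electronic energies at B3LYP-D3/TZVP in the gas phase, each side as the set optimised it, each molecule on its own. Ours, on the set's geometries, are the bond orders (Wiberg, IAO basis) and the IAO charges, at B3LYP-D3(BJ)/def2-SVP. The set assigned the saddle point to this reaction with a trained classifier, and it reports no path followed from it at a DFT level.

We begin with the drawn structures. In the reactant C3 carries two oxygens, O1 with the methyl carbon C9 and O5 with the amino group. In the products C9 sits on O5, and C3 and O1 belong to the other fragment. Between the pictures C9-O5 forms, C9-O1 breaks and C3-O5 breaks, while C3-O1 rises to a double bond. The reacting atoms C3, O1, C9 and O5 form a ring of four atoms at the transition state.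

What would we anticipate with no computer at hand? The forecaster reasoned that the methyl carbon would have to accept its new oxygen from the side where the old one leaves. It thought that such a four-centre alkyl transfer should be costly. The forecaster argued that the reaction energy should give scant help with the barrier. For the geometry, the forecaster pictured the aminooxy group departing from C3 as an anion-like fragment, so that C3-O5 should be strongly stretched. It reasoned that the methyl carbon would be shared between both oxygens, so that C9-O1 should be markedly elongated.

Now the energies. The climb comes out as a barrier of 59.6 kcal/mol above the reactant. On that height, the blind forecast of 72.0 kcal/mol for the barrier was 12.4 kcal/mol too high. For the two sides the calculation finds a reaction energy of 6.6 kcal/mol. The way back has a reverse barrier of 53.1 kcal/mol above the separate products.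

Next, the ring itself. The optimised saddle point shows C9-O5 at 2.07 Å and C9-O1 at 2.18 Å and C3-O5 at 1.48 Å at the transition state. Concerning the methyl carbon and its old oxygen, the forecast of 1.95 Å for C9-O1 was 0.23 Å too short. The forecast of 2.10 Å for C3-O5 was 0.62 Å too long. How far has each breaking bond come? In bond orders, the bond order of C9-O1 at the transition state, 0.37, is smaller than that of C3-O5, 0.80, and at the transition state, C9-O1 is further along than C3-O5.

Answer: a barrier of 59.6 kcal/mol above the reactant at B3LYP-D3/TZVP; C9-O5 at 2.07 Å and C9-O1 at 2.18 Å and C3-O5 at 1.48 Å at the transition state.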